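A: The forecaster thought of the ylide at first sight of the structures.

B: Which structures?

A: This step as drawn: `CO[C:1](=O)[CH-:4][N+:7](C)(C)[C@H:6](CC#N)[CH:3]=[CH2:2]>>CO[C:1](=O)[C@H:4]([CH2:2]/[CH:3]=[CH:6]/CC#N)[N:7](C)C`.

B: What class of step is that?

A: As drawn, from left to right, this step is a [2,3]-sigmatropic rearrangement of an allylic sulfonium or ammonium ylide.

B: Read me the atoms before we go any further.

A: C4 carries the formal negative charge and is bonded to the ester carbon C1 and to N7. N7 carries the formal positive charge and two methyl groups, and it is bonded to C6. C6 bears a cyanomethyl group and the vinyl carbons C3 and C2. C2-C4 forms and C6-N7 breaks. C2-C3 drops to a single bond and C3-C6 rises to a double bond.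

B: What did the forecaster make of the ester group?

A: The forecaster reasoned that the ester group would lower the energy of the carbanion and raise the barrier against an unstabilized ylide. It argued that the delocalized charge would make the ylide a poorer nucleophile.

B: Was anything expected to help the step along?

A: The forecaster thought the cyanomethyl group on C6 would weaken C6-N7 slightly and help the cleavage. It assumed the two methyl groups on N7 would favour loosening of that bond as well. The forecaster judged that these effects would leave a barrier in one definite range, and it guessed a single figure.

B: And the two bonds that change as drawn?

A: The forecaster expected the cleavage of C6-N7 to run somewhat ahead of the formation of C2-C4. It reasoned that the leaving nitrogen would shed its positive charge and that the incoming carbanion would be delocalized. It guessed a length for each bond on those grounds.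

B: Where would that place the transition state?

A: The forecaster argued that a strongly downhill step should lean toward the reactant side of the midpoint. The forecaster judged that both bonds would by then have changed enough to make the transition state central.

B: Now the calculation. What are the energies counted from?

A: Unless something else is named, barriers are counted from the reactant at its lowest located minimum and given in electronic energy, in the gas phase, at ωB97X-D/def2-TZVP//B3LYP-D3(BJ)/def2-SVP.

B: What does the whole step release?

A: The calculation gives a -39.5 kcal/mol reaction energy between the reactant and the product, each at its lowest located minimum, in electronic energy at ωB97X-D/def2-TZVP//B3LYP-D3(BJ)/def2-SVP in the gas phase.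

B: Does a continuum around the molecule change the climb?

A: Going from the gas phase to the SMD (solvation model based on density) continuum model of acetonitrile at B3LYP-D3(BJ)/def2-SVP, in electronic energy, moves the barrier, counted from the reactant at its lowest located minimum, by 0.6 kcal/mol: the two values count as about the same. Going from the gas phase to the SMD (solvation model based on density) continuum model of toluene at B3LYP-D3(BJ)/def2-SVP, in electronic energy, moves the barrier, counted from the reactant at its lowest located minimum, by 0.1 kcal/mol: the two values count as about the same.

B: How high is the barrier itself, then, across the functionals?

A: The barrier in electronic energy above the reactant at its lowest located minimum in the gas phase, always with the saddle point and the minima on both sides as optimised at B3LYP-D3(BJ)/def2-SVP, comes to 8.6 kcal/mol at B3LYP-D3(BJ)/def2-SVP, 13.0 kcal/mol at M06-2X/def2-TZVP, 13.9 kcal/mol at ωB97M-V/def2-TZVP, 12.8 kcal/mol at ωB97X-D/6-311+G(d,p) and 12.7 kcal/mol at ωB97X-D/def2-TZVP. The blind forecast of 16.0 kcal/mol for the barrier in electronic energy above the reactant at its lowest located minimum at ωB97X-D/def2-TZVP//B3LYP-D3(BJ)/def2-SVP in the gas phase turned out 3.3 kcal/mol too high.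

B: On to the geometry. What about the new carbon-carbon bond?

A: The optimised geometries have C2-C4 at 1.54 Å at the product end of the path and C2-C4 at 2.94 Å at the transition state. The forecast of 2.35 Å for C2-C4 turned out 0.59 Å too short.

B: And the carbon-nitrogen bond?

A: That bond starts from C6-N7 at 1.59 Å at the reactant end of the path and stands at C6-N7 at 1.87 Å at the transition state. The forecast of 2.15 Å for C6-N7 turned out 0.28 Å too long.

B: How far have the bonds come, judged by their electrons?

A: The charges are IAO charges and the bond orders are of Wiberg's kind, in the IAO basis, at B3LYP-D3(BJ)/def2-SVP. The saddle point has a bond order of 0.09 for C2-C4 at the transition state and a bond order of 0.58 for C6-N7. It also has a bond order of 1.15 for C3-C6, a bond order of 1.81 for C2-C3 and a bond order of 1.26 for C4-C1.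

B: What do the atoms at the two ends of the ylide carry?

A: The calculation sets -0.40 e on C4 at the reactant end of the path beside -0.33 e on C4 at the transition state. For the nitrogen it sets 0.09 e on N7 at the reactant end of the path beside 0.05 e on N7 at the transition state.

B: Put the bond orders on a scale for me.

A: C2-C4 has made 8% of its change in bond order, and C6-N7 has made 31% of its change in bond order. On average the two forming and breaking bonds stand at 20% of their change in bond order, and the calculation adds a synchronicity of 0.39 at the transition state.

B: Where on the path does that leave the transition state?

A: The blind forecast that the transition state would be central does not hold: this is an early transition state.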